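Which bonds have to be made and which broken when you read `C/[N:4]=[N+:9](\C)[N-:1]C(=O)C(F)(F)F.[CH:7]#[CH:5]>>C[N:4]1[N:9](C)[N:1](C(=O)C(F)(F)F)[CH:5]=[CH:7]1`? The step drawn here, read from left to right, is a 1,3-dipolar cycloaddition of an azimine to an alkyne. Two bonds form: N4-C7 and N1-C5. None of the drawn bonds breaks outright; what you see in their place is a change of order. N4-N9 drops to a single bond, and C7-C5, a triple bond on the left, drops to a double bond.

Now take the partners in turn. What is the azimine? It is an open chain of three nitrogen atoms: N4, N9, N1. N4 carries a methyl group and is joined by a double bond to N9. N9 carries the second methyl group and the formal positive charge, and a single bond links it to N1. N1 carries the formal negative charge and the trifluoroacetyl group, attached through its carbonyl carbon. The two formal charges therefore sit on neighbouring atoms, and the two ends of the chain, N4 and N1, are the atoms that take up the new bonds.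

And the other partner? It is ethyne: C7 and C5, joined by the triple bond, each carrying one hydrogen. Which end of the chain meets which carbon? N4 meets C7, and N1 meets C5. Each carbon bears one hydrogen, so as drawn the labels alone tell them apart.

What is new in the product? A ring of five atoms, N4, N9, N1, C5 and C7, with no formal charge on N9 or N1. N4 now bears its methyl group and C7; N1 bears the trifluoroacetyl group and C5.

Counted from the separated molecules: electronic energies, gas phase, geometries from B3LYP-D3(BJ)/def2-SVP throughout. The barrier of this step: 13.4 kcal/mol at B3LYP/def2-SVP; 6.5 kcal/mol at B3LYP-D3(BJ)/def2-SVP; the move, -6.9 kcal/mol. Over 279 steps of the class, computed alike, that change has a median of -8.8 kcal/mol; its middle eight tenths run from -10.2 kcal/mol to -7.5 kcal/mol: this step lies over the upper end of that span. What to allow for on a next step of this class computed alike: 1.4 kcal/mol around the barrier at B3LYP/def2-SVP with the class's median added, as in eight of ten or more of these steps. For this step the sum did not come within the allowance: 4.6 kcal/mol, 1.9 kcal/mol from its barrier at B3LYP-D3(BJ)/def2-SVP; taken as it is, the barrier at B3LYP/def2-SVP misses that at B3LYP-D3(BJ)/def2-SVP by 6.9 kcal/mol; this step is one of the 279 steps counted.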